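Which groups sit on or next to the reacting atoms? In `CC(C)[C@@H]1[C@H](C)[C@@H:2]2[CH:4]=[CH:5][C@H:6]1[N:8]=[N:7]2>>CC(C)[C@@H]1[C@H](C)[CH:2]=[CH:4][CH:5]=[CH:6]1.[N:7]#[N:8]`, C2 and C6 each carry one hydrogen and stand at the two ends of three links: the N7-N8 double bond, the C4-C5 double bond and a pair of saturated ring carbons. The saturated carbon next to C2 bears a methyl group, and the one next to C6 bears an isopropyl group. Neither nitrogen bears a substituent.

Which bonds change? C2-N7 and N8-C6 break. C2-C4 and C6-C5 each rise to a double bond, and C5-C4 drops to a single bond. N7-N8 ends as the triple bond of `N#N`, and the carbon ring remains as `CC(C)[C@H]1C=CC=C[C@H]1C`, with its methyl and isopropyl groups on neighbouring carbons. The step drawn here, read from left to right, is a retro-Diels-Alder loss of dinitrogen from the bicyclic adduct of an azine and an alkene.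

Where do the energies come from? The saddle point and the minima on both sides were optimised at B3LYP-D3(BJ)/def2-SVP, and each other level named here is a single point on those geometries. The level is B3LYP-D3(BJ)/def2-SVP in the gas phase and the energies are given in electronic energy, unless something else is named; a barrier is counted from the reactant at its lowest located minimum. Two questions are open: how high is the saddle point, and how much does that height depend on the level?

Take the dependence on the level to start with. Two of the three other levels carry the same family of names as the geometry's own, and they come first. Going from B3LYP-D3(BJ)/def2-SVP to B3LYP/6-31G(d)//B3LYP-D3(BJ)/def2-SVP, in electronic energy in the gas phase, moves the barrier, counted from the reactant at its lowest located minimum, by 0.7 kcal/mol, which counts as about the same. The other member of that family comes next: going from B3LYP-D3(BJ)/def2-SVP to B3LYP-D3(BJ)/def2-TZVP//B3LYP-D3(BJ)/def2-SVP, in electronic energy in the gas phase, lowers the barrier, counted from the reactant at its lowest located minimum, by 1.1 kcal/mol. For the remaining level, which has a name of its own, going from B3LYP-D3(BJ)/def2-SVP to M06-2X/6-311+G(d,p)//B3LYP-D3(BJ)/def2-SVP, in electronic energy in the gas phase, raises the barrier, counted from the reactant at its lowest located minimum, by 3.0 kcal/mol.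

How high, then, is the saddle point itself? For the loss of dinitrogen from the adduct, the calculation arrives at a 7.7 kcal/mol barrier at B3LYP-D3(BJ)/def2-SVP in the gas phase, in electronic energy, above the reactant at its lowest located minimum. Taking the levels in the same order, the saddle point carries a 7.0 kcal/mol barrier at B3LYP/6-31G(d)//B3LYP-D3(BJ)/def2-SVP in the gas phase, in electronic energy, above the reactant at its lowest located minimum. Then comes a 6.6 kcal/mol barrier at B3LYP-D3(BJ)/def2-TZVP//B3LYP-D3(BJ)/def2-SVP in the gas phase, in electronic energy, above the reactant at its lowest located minimum. The series closes with a 10.7 kcal/mol barrier at M06-2X/6-311+G(d,p)//B3LYP-D3(BJ)/def2-SVP in the gas phase, in electronic energy, above the reactant at its lowest located minimum.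

What remains is the energy of the whole step, from the adduct to the two separate products. The computed value at the geometry's own level is a -35.9 kcal/mol reaction energy at B3LYP-D3(BJ)/def2-SVP in the gas phase, in electronic energy, between the separate, relaxed molecules of the two sides. The same order of levels continues with a -38.9 kcal/mol reaction energy at B3LYP/6-31G(d)//B3LYP-D3(BJ)/def2-SVP in the gas phase, in electronic energy, between the separate, relaxed molecules of the two sides. Next stands a -41.5 kcal/mol reaction energy at B3LYP-D3(BJ)/def2-TZVP//B3LYP-D3(BJ)/def2-SVP in the gas phase, in electronic energy, between the separate, relaxed molecules of the two sides. The series ends with a -39.0 kcal/mol reaction energy at M06-2X/6-311+G(d,p)//B3LYP-D3(BJ)/def2-SVP in the gas phase, in electronic energy, between the separate, relaxed molecules of the two sides.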